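The groups at the reacting atoms can be read straight off the drawing: `O=[C:1]=[CH:3]F.CO[C:8](OC)=[CH2:5]>>CO[C:8]1(OC)[C:1](=O)[C@@H:3](F)[CH2:5]1`. The step drawn here, read from left to right, is a [2+2] cycloaddition of a ketene with an alkene to a cyclobutanone. The ketene `O=[C:1]=[CH:3]F` has its central carbon, C1, double-bonded to oxygen and to C3, and C3 carries one fluorine and one hydrogen. The alkene `[CH2:5]=[C:8](OC)OC` has two different ends: C8 carries two methoxy groups, and C5 is a methylene end with two hydrogens. Two new bonds are drawn. C1-C8 forms between the central carbon of the ketene and the alkene carbon with the methoxy groups. C3-C5 forms between the fluorine-bearing carbon and the methylene end. C3-C1 drops to a single bond, and C8-C5 drops to a single bond as well. In the product `CO[C:8]1(OC)[CH2:5][C@H:3](F)[C:1]1=O` these four carbons make a four-membered ring, with C1 as its ketone carbon. C3 is a stereocentre there, drawn as a single configuration. Nothing was optimised in a solvent model: the gas-phase geometries are kept, and the energy in such a model is computed on them as they are; one level serves throughout, B3LYP-D3(BJ)/def2-SVP, and the energies are electronic; each barrier stands above the separated molecules. This step has a barrier of 13.0 kcal/mol in the gas phase and one of 11.5 kcal/mol in a conductor-like polarizable continuum model of acetonitrile; that makes a shift of -1.5 kcal/mol. With 72 steps of this class counted, the median shift of the barrier is -3.5 kcal/mol; eight of ten lie between -5.8 kcal/mol and -1.8 kcal/mol; this step, itself counted, lies above that span. If a further step of this class is in question, its barrier in the gas phase less 3.5 kcal/mol stands for the one in the conductor-like model of acetonitrile, the margin being 2.3 kcal/mol, the farthest that the span runs from its median; such a margin leaves the continuum model's own error aside; at 2.3 kcal/mol the margin is over half of the median's 3.5 kcal/mol: the rule says which way the barrier shifts rather than how far. Taking this step as the case, 13.0 kcal/mol less 3.5 kcal/mol is 9.5 kcal/mol; computed in the conductor-like model of acetonitrile, the barrier is 11.5 kcal/mol; the two lie 2.0 kcal/mol apart, inside the margin; had nothing been taken off, only 1.5 kcal/mol would lie between the two: this step is served better without the rule; a step past the span's end nearer the median may still be inside the margin, which goes by the longer side.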